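Bonds first, and I set the step down here: `[Cu:1]<-1([B:4]2OCCO2)(<-[CH:5](CCC(=O)N[C@@H](C(C)C)c2nc(cs2)-c2oc(C)c(C(OC)=O)n2)=[CH2:3]1)<-[C:2]1N(C(C)C)C=CN1C(C)C>>[Cu:1]([C@@H:5]([CH2:3][B:4]1OCCO1)CCC(=O)N[C@@H](C(C)C)c1nc(cs1)-c1nc(C(=O)OC)c(C)o1)<-[C:2]1N(C=CN1C(C)C)C(C)C`

As drawn, C3-B4 forms, and Cu1-B4 and Cu1-C3 break. The step is an insertion of an alkene into a copper-boron bond that leaves copper on the inner carbon. I look at the metal next. The ligands on Cu1 at the start include a diisopropyl imidazolylidene carbene and a boryl group. Both energies and geometries were produced by a neural network potential named OrbMol v2; OrbMol v2 aims to copy ωB97M-V/def2-TZVPD, and a small network taught at this level on similar steps corrected energies and geometries alike. Cu1 also holds the alkene side-on, through C3 and C5. C3 is the terminal carbon. C5 carries the chain. That chain holds an amide and ends in a thiazole joined to an oxazole ester. A diol ring carries B4. The drawing set the direction of addition, the calculation did not find it, and the direction with Cu1 on C3 is not told here. No other reactive group of the molecule was tested. All three points were treated as singlets.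

The forecaster was given the structures, the type of step, the method and a remark on the start, and no number. The forecaster reasoned that the carbene, a strong and compact donor, pushed electron density through copper into the Cu1-B4 bond and made the boryl group nucleophilic. It judged that boron kept an empty orbital, only moderately filled by the ring oxygens, ready to accept the alkene's electrons at C3 as the bond formed. It reasoned that C3, the unhindered end of a monosubstituted alkene, took boron while the substituted C5 went to copper, the natural match of polarity and bulk, with the long chain staying away from the metal and changing little. It expected an early to middling cyclic saddle point with little strain, and it judged that the isopropyl groups left the triangle uncrowded, yet that a genuinely bound side-on hold had to be partly given up, which led it to a modest barrier. The forecaster also reasoned that a weak alkene hold and a carbon-carbon pi bond were traded for a strong carbon-boron bond and a copper-alkyl bond, with copper relaxing toward linear, and it expected a strongly downhill step. Finally it judged that Cu1-B4 stretched only moderately at the saddle point, boron remaining attached while it reached toward C3.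

I take boron first. Cu1-B4 is 2.05 Å both at the start and at the transition state. The guess for Cu1-B4 at the saddle, 2.15 Å, lay 0.10 Å too long. Next I follow copper. At the transition state Cu1-C3 comes to 1.98 Å; it is 2.03 Å at the start and 2.82 Å at the end. At the transition state Cu1-C5 reads 2.04 Å; it is 2.14 Å at the start and 1.96 Å at the end. Cu1-C2 is 1.99 Å at the start, 1.93 Å at the saddle and 1.94 Å at the end. Then the carbons. At the start C5-C3 is 1.38 Å, at the transition state 1.47 Å, at the end 1.55 Å. C3-B4 is 1.56 Å at the end. No length is given for C3-B4 at the saddle, where the method is less certain. Energies last. Counting starts at the first minimum, with gas-phase electronic energy. I read a barrier of 9.0 kcal/mol. The path was followed from a single initial conformer. For the barrier the guess was 10.0 kcal/mol, 1.0 kcal/mol too high. The end lies 29.8 kcal/mol below the start. The forecast of -25.0 kcal/mol for end minus start ended up 4.8 kcal/mol too high. From the end I read an activation barrier of 38.8 kcal/mol for the way back.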